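Let us start with what the forecaster could see, and what not. It had the drawn reaction, `N[NH:5][O:2][CH:1]=O>>O=[CH2:1].N[N:5]=[O:2]`, the list of bonds that change, the level and the medium. It had no number from the calculation. So we do the same for a moment and only look at the board.

The reactant `N[NH:5][O:2][CH:1]=O` carries a formyl group on O2, and O2 sits on N5, which bears H5 and a terminal amino group. On the product side we see `[CH2:1]=O` and `N[N:5]=[O:2]`. Reading off the labels: C1-H5 forms, N5-H5 breaks, C1-O2 breaks. The reacting atoms C1, O2, N5 and H5 close a ring of four atoms at the transition state.

Now the reasoning from the structures alone. The forecaster reasoned that the hydrogen would have to cross a ring of four atoms, since it thought that no roomier route was open. It reasoned that such a constrained transfer should cost a lot, because the hydrogen would sit poorly between its two partners and the orbitals involved would overlap badly. The forecaster thought the amino group and the formyl carbonyl would give some relief, but it expected the four-centre geometry to set the size of the barrier. On geometry, the forecaster argued that the carbon-oxygen bond should be well stretched before the carbon could take up the hydrogen, so it expected a long C1-O2 distance at the saddle point. It expected the new bond from carbon to hydrogen to be still clearly stretched there. The forecaster reasoned that breaking and making would go along with each other, so it expected a central transition state.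

We turn to the optimised saddle point and begin with the hydrogen. On the reactant side the calculation has N5-H5 at 1.03 Å at the reactant end of the path, and the hydrogen ends up with C1-H5 at 1.11 Å at the product end of the path. In between, the saddle point shows C1-H5 at 1.30 Å at the transition state. On this distance, the forecast of 1.40 Å for C1-H5 was 0.10 Å too long, which counts as a hit. The hydrogen's old partner stands off with N5-H5 at 1.53 Å.

Next the bond from the formyl carbon to O2. The path starts with C1-O2 at 1.33 Å at the reactant end of the path, and the computed saddle point has C1-O2 at 1.51 Å at the transition state. The forecast of 1.85 Å for C1-O2 was 0.34 Å too long.

How far has each bond come? A word on the bookkeeping: bond orders are Wiberg bond orders in the IAO basis and charges are IAO charges, at B3LYP-D3(BJ)/def2-SVP. For the hydrogen transfer we find that N5-H5 has covered 65% of the way to its product bond order at the transition state, and C1-H5 has covered 60% of the way to its product bond order. For the third bond, C1-O2 has covered 35% of the way to its product bond order. Along the way, along the path C1-O2 lags behind N5-H5, and along the path the bonds change in one stage. Over the whole set, the three forming and breaking bonds have made 53% of their change in bond order on average at the transition state. As to where that puts the saddle point, the blind forecast that the transition state would be central holds: the transition state is central.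

What remains on the board is the height of the climb. The convention: barriers are counted from the minimum at the reactant end of the path; unless something else is named they are given in electronic energy, in the gas phase, at ωB97M-V/def2-TZVP//B3LYP-D3(BJ)/def2-SVP. The two ends of the path are separated by a 15.9 kcal/mol reaction energy in electronic energy between the minima at the two ends of the path at ωB97M-V/def2-TZVP//B3LYP-D3(BJ)/def2-SVP in the gas phase. Other functionals on the same structures yield a 69.5 kcal/mol barrier in electronic energy above the minimum at the reactant end of the path at B3LYP-D3(BJ)/def2-SVP in the gas phase and a 73.4 kcal/mol barrier in electronic energy above the minimum at the reactant end of the path at M06-2X/def2-TZVP//B3LYP-D3(BJ)/def2-SVP in the gas phase. The reference value for us is a 72.7 kcal/mol barrier in electronic energy above the minimum at the reactant end of the path at ωB97M-V/def2-TZVP//B3LYP-D3(BJ)/def2-SVP in the gas phase. Set against that value, the blind forecast of 42.0 kcal/mol for the barrier in electronic energy above the minimum at the reactant end of the path at ωB97M-V/def2-TZVP//B3LYP-D3(BJ)/def2-SVP in the gas phase was 30.7 kcal/mol too low.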